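Start with the bonds: in `C[SiH:9](C)[C:3](c1ccco1)=[O:8]>>C[SiH:9](C)[O:8][C:3]c1ccco1`, Si9-O8 has to form and Si9-C3 has to break. As drawn, from left to right, this step is a 1,2-shift of silicon from carbon to oxygen in an acylsilane. The molecule on the left is built around a carbonyl group, with C3 as its carbon and O8 as its oxygen. C3 has three neighbours there: O8, Si9 and a ring carbon. That ring is a furan, five atoms with one oxygen among them and two double bonds as drawn. The ring carbon bonded to C3 stands right next to the ring oxygen. Si9 carries two methyl groups and one hydrogen on top of its bond to C3. The molecule on the right is a carbene with the same atoms joined differently. Here C3-O8 drops to a single bond. O8 now has two neighbours, C3 and Si9, as the oxygen of a silyl ether. C3 has two neighbours left, O8 and the ring carbon, and it bears no hydrogen, which leaves it drawn as a neutral carbon with two bonds. Neither side carries a formal charge. A reaction energy is the difference between the reactant and the product, each at its lowest located minimum; both levels are run on one set of geometries, from B3LYP-D3(BJ)/def2-SVP; all energies are electronic energies in the gas phase. The reaction energy of this step is 28.7 kcal/mol at B3LYP-D3(BJ)/def2-SVP, 24.2 kcal/mol at B3LYP-D3(BJ)/def2-TZVP, a shift of -4.5 kcal/mol. For this class (105 counted steps), the median shift is -3.7 kcal/mol and eight of ten fall between -4.2 kcal/mol and -3.3 kcal/mol; this step, one of those counted, lies under that span. For a further step in this class, the reaction energy at B3LYP-D3(BJ)/def2-TZVP is estimated as the one at B3LYP-D3(BJ)/def2-SVP less 3.7 kcal/mol, usually to within 0.5 kcal/mol (how far that span reaches from its median); the margin is on the shift between the two levels alone, not on how accurate either level is. Worked on this step, 28.7 kcal/mol less 3.7 kcal/mol makes 25.0 kcal/mol; the value computed at B3LYP-D3(BJ)/def2-TZVP is 24.2 kcal/mol, 0.8 kcal/mol away, outside the margin.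

How often such an estimate holds was counted on some computed cases of the class; for further cases it may hold less often.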